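A pyridine ring sits on each nitrogen of the carbodiimide `[C:7](=[N:2]c1ccccn1)=[N:3]c1ccccn1`, joined through the ring carbon next to the ring nitrogen. The central carbon, C7, bears no group of its own: N2 and N3 are its two neighbours, each doubly bound to it. Formic acid, `[O:1]=[CH:5][OH:9]`, has one carbon, C5, which bears a hydrogen, the doubly bound oxygen O1 and the oxygen O9; H9 sits on O9. The step as drawn is `c1ccc([N:2]=[C:7]=[N:3]c2ccccn2)nc1.[O:1]=[CH:5][OH:9]>>c1ccc([NH:2]/[C:7](=[N:3]/c2ccccn2)[O:1][CH:5]=[O:9])nc1`. The step drawn here, read from left to right, is an addition of a carboxylic acid to a carbodiimide over a ring of six, giving the O-acylisourea.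

Which oxygen of the acid reaches C7? It is the doubly bound one, O1. C7-O1 forms, and O1-C5 drops to a single bond. O1 now bridges C7 and C5.

Where does the hydrogen of the acid go? H9 leaves O9 and passes to N2: O9-H9 breaks and N2-H9 forms in the same step. C5-O9 rises to a double bond, and O9 becomes the oxygen of a formyl group.

What does the central carbon carry in the product, `[O:9]=[CH:5][O:1]/[C:7](=[N:3]\c1ccccn1)[NH:2]c1ccccn1`? N2-C7 drops to a single bond. C7 is then bound to three heteroatoms, O1, N2 and N3, with its one double bond going to N3. N2 bears the former H9, its pyridine ring and C7.

Each barrier stands above the separated molecules; the level is B3LYP-D3(BJ)/def2-SVP throughout, and the kind of energy is electronic; every structure stays as optimised in the gas phase; a solvent model changes the energy alone. This step's barrier is 7.8 kcal/mol in a conductor-like polarizable continuum model of acetonitrile and 8.1 kcal/mol in the SMD (solvation model based on density) continuum model of acetonitrile: the change of model shifts the barrier by +0.3 kcal/mol. In the class as counted, 69 steps, this change of model moves the barrier by +0.8 kcal/mol in the median; +0.5 kcal/mol to +1.2 kcal/mol covers eight of ten steps; this step does not belong to those counted and lies below that span. Should a further step of the class come up, its barrier in the conductor-like model of acetonitrile plus 0.8 kcal/mol stands for the one in the SMD model of acetonitrile; the margin that goes with the estimate is 0.4 kcal/mol, the span's greatest distance from the median; the margin is on the shift alone, not on how true either model is. For the step at hand, 7.8 kcal/mol plus 0.8 kcal/mol gives 8.6 kcal/mol; computed in the SMD model of acetonitrile, the barrier is 8.1 kcal/mol; the gap, 0.5 kcal/mol, lies outside the margin; had nothing been added, only 0.3 kcal/mol would lie between the two: this step is served better without the rule. On the same geometries the more reliable ωB97M-V/def2-TZVP puts this step's gas-phase barrier 7.9 kcal/mol higher than B3LYP-D3(BJ)/def2-SVP does.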